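The reactant `C[NH:9][CH:10]([OH:1])[C:6](=O)[CH:8]=[O:4]` carries a hydroxyl group and a methylamino group on the same carbon, C10, which also bears one hydrogen; next to it stands the ketone carbon C6, and C6 in turn holds the aldehyde group of C8 and O4. The step as drawn is `C[NH:9][CH:10]([OH:1])[C:6](=O)[CH:8]=[O:4]>>O=[C:6]=[CH:8][OH:4].C[NH:9][CH:10]=[O:1]`. What changes in this step is this: a hydrogen-oxygen bond forms, a carbon-carbon bond breaks, a hydrogen-oxygen bond breaks, a carbon-carbon single bond becomes a double bond, a carbon-oxygen single bond becomes a double bond and a carbon-oxygen double bond becomes a single bond; the class of this step holds steps that start from one molecule, taken from two public data sets and computed anew, that share one pattern of such changes with it. Membership goes by the changing bonds and by which of them share an atom, not by what else the molecule bears; the largest member has 10 non-hydrogen atoms. Two bonds break and one forms. O1-H1 breaks at the hydroxyl group on C10, and O4-H1 forms at the aldehyde oxygen. C6-C10 breaks, which parts the chain between the carbon bearing nitrogen and the ketone carbon. C10-O1 rises to a double bond, C8-O4 drops to a single bond, and C8-C6 rises to a double bond. One product, `C[NH:9][CH:10]=[O:1]`, is a formamide with a methyl group on nitrogen: C10 now bears O1 as a carbonyl oxygen, N9 and one hydrogen. The other, `O=[C:6]=[CH:8][OH:4]`, is a ketene: C6 now bears its carbonyl oxygen and C8, and C8 bears one hydrogen and the new hydroxyl group at O4. The geometries come from B3LYP-D3(BJ)/def2-SVP; the barriers, electronic energies in the gas phase, count from the minimum at the reactant end of the path. From B3LYP-D3(BJ)/def2-SVP to ωB97M-V/def2-TZVP this step's barrier goes from 30.8 kcal/mol to 37.8 kcal/mol: by +7.0 kcal/mol. The 36 steps of its class computed alike show +6.0 kcal/mol in the median for that change, eight of ten between +4.0 kcal/mol and +7.6 kcal/mol: this step lies inside that span. For a next step of this class computed alike, add the class's median to its barrier at B3LYP-D3(BJ)/def2-SVP and allow 2.0 kcal/mol either way for the barrier at ωB97M-V/def2-TZVP: of the steps counted, eight of ten or more bear that out. If nothing is added, this step's barrier at B3LYP-D3(BJ)/def2-SVP is 7.0 kcal/mol off the one at ωB97M-V/def2-TZVP; adding the median gives 36.8 kcal/mol and leaves 1.0 kcal/mol: within the allowance. This step belongs to the 36 steps counted.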